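I start with what is drawn. The reactant is `[CH2:10]=[CH:9][CH2:1][O:8][c:11]1[cH:7][cH:4][cH:2]cc1C(C)=O`: a benzene ring with an allyl ether oxygen, O8, on C11, and an acetyl group on the ring carbon next to C11 on one side. On the other side of C11 sits C7, which carries only hydrogen. The allyl chain runs C1, C9, C10 away from O8.

Now the bonds. C7-C10 forms. O8-C1 breaks. C11-O8 rises to a double bond, and so does C1-C9. C9-C10 drops to a single bond. Six of the labelled atoms form the ring at the saddle point, in a boat shape. The product is `[CH2:1]=[CH:9][CH2:10][C@@H:7]1[CH:4]=[CH:2]C=C(C(C)=O)[C:11]1=[O:8]`, with the allyl group now on C7 and a ketone at C11.

What would one expect from this alone? The forecaster reasoned that the product ring gives up its benzene stabilisation, so the step should cost energy. It thought that a new carbon-carbon bond in place of a carbon-oxygen bond would pay part of that back. It reasoned that conjugation of the new ketone with the ring alkenes and the acetyl group should trim the cost further. For the barrier, the forecaster pictured a chair value as its base. It expected the boat to add an eclipsing penalty and poorer overlap between C10 and C7. It judged that the rigid ring would keep this penalty moderate, and that the acetyl group should leave the height alone.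

I need a convention before any energy: barriers are counted from the reactant at its lowest located minimum; unless something else is named they are given in electronic energy, in the gas phase, at ωB97M-V/def2-TZVP//B3LYP-D3(BJ)/def2-SVP.

For this saddle point the calculation yields a barrier in electronic energy above the reactant at its lowest located minimum at ωB97M-V/def2-TZVP//B3LYP-D3(BJ)/def2-SVP in the gas phase that comes to 42.6 kcal/mol. On the height, the blind forecast of 36.0 kcal/mol for the barrier in electronic energy above the reactant at its lowest located minimum at ωB97M-V/def2-TZVP//B3LYP-D3(BJ)/def2-SVP in the gas phase lies 6.6 kcal/mol under the calculated value. The blind forecast of 7.0 kcal/mol for the reaction energy in electronic energy between the separate, relaxed molecules of the two sides at ωB97M-V/def2-TZVP//B3LYP-D3(BJ)/def2-SVP in the gas phase lies 0.7 kcal/mol under the calculated value and counts as a hit.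

Now I go through the kinds of energy in turn. With vibrations at their ground level, going from electronic energy to electronic energy with zero-point energy at B3LYP-D3(BJ)/def2-SVP in the gas phase lowers the barrier, counted from the reactant at its lowest located minimum, by 1.9 kcal/mol. With the thermal terms added, going from electronic energy to enthalpy at B3LYP-D3(BJ)/def2-SVP in the gas phase lowers the barrier, counted from the reactant at its lowest located minimum, by 2.1 kcal/mol. Then comes a barrier in free energy (harmonic, 1 atm) above the reactant at its lowest located minimum at ωB97M-V/def2-TZVP//B3LYP-D3(BJ)/def2-SVP in the gas phase that comes to 41.5 kcal/mol. Treating the soft vibrations differently, I get a barrier in free energy (low modes after Grimme, 1 atm) above the reactant at its lowest located minimum at ωB97M-V/def2-TZVP//B3LYP-D3(BJ)/def2-SVP in the gas phase that comes to 41.2 kcal/mol.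

The standard state of a dissolved species fixes each at a concentration of one mole per litre, where the gas convention fixes a pressure. In that state I find a barrier in free energy (harmonic, 1 M) above the reactant at its lowest located minimum at ωB97M-V/def2-TZVP//B3LYP-D3(BJ)/def2-SVP in the gas phase that comes to 41.5 kcal/mol.

Then the starting point of the count. Counting from the end of the path itself, I arrive at a barrier in electronic energy above the minimum at the reactant end of the path at ωB97M-V/def2-TZVP//B3LYP-D3(BJ)/def2-SVP in the gas phase that comes to 42.6 kcal/mol.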